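The case under discussion is drawn as `C[C@@:9]1(C(F)(F)F)[CH2:7][O:2][C:1]1=O>>C[C:9](C(F)(F)F)=[C:1]=O.[CH2:7]=[O:2]`. As drawn, from left to right, this step is a [2+2] cycloreversion of a beta-lactone to a ketene and a carbonyl compound.

On the left stands a single molecule, a four-membered ring made up of C9, C7, O2 and C1. C9 is a quaternary carbon: beyond its two ring bonds, to C7 and to C1, it bears a methyl group and a trifluoromethyl group, and the drawing gives it a defined configuration. C7 is a methylene carbon, joined to C9 and to the ring oxygen O2. C1 is the carbonyl carbon of the lactone: it bears an exocyclic oxygen, which has no label in the drawing, and it is joined to O2 and to C9. O2 carries nothing beyond its two ring bonds, and with C1 and the exocyclic oxygen it forms the ester linkage of the ring. The two bonds that break, C9-C7 and O2-C1, share no atom and stand opposite each other in the ring. Their loss opens the ring and leaves two molecules. C9-C1 rises to a double bond, and C7-O2 rises to a double bond; each of these stands on a ring bond already present in the reactant. In the ketene, C9 bears the methyl group and the trifluoromethyl group, and C1 keeps its exocyclic oxygen. C9 now has three neighbours, and the configuration drawn on the left has no counterpart on the right. C7 keeps its two hydrogens and, with O2, makes up formaldehyde.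

Counted from the reactant at its lowest located minimum: electronic energies, gas phase, geometries from B3LYP-D3(BJ)/def2-SVP throughout. This step's barrier is 65.0 kcal/mol at M06-2X/def2-TZVP and 65.1 kcal/mol at ωB97M-V/def2-TZVP: it moves by +0.1 kcal/mol. That move has a median of +0.7 kcal/mol in its class (161 steps computed alike) and runs from +0.1 kcal/mol to +1.6 kcal/mol in eight of ten: this step lies at the lower edge of that span. The barrier at M06-2X/def2-TZVP with the class's median added came within 0.9 kcal/mol of the barrier at ωB97M-V/def2-TZVP in eight of ten or more of these steps: allow for as much on a next step of the class. This step's own sum, 65.7 kcal/mol, misses its barrier at ωB97M-V/def2-TZVP by 0.6 kcal/mol: within the allowance.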